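`O=C(NCC1CCOCC1)[c:7]1nccc[c:5]1[NH:4][C:2]([c:1]1cccc2ncc[n:3]c21)=[O:8]`

Start with what stays the same on both sides of the step: every bond, the quinoxaline ring, the pyridine ring, and the carboxamide arm that ends in a saturated ring holding oxygen. Here is the molecule, with C2-N4 as the moving part: `O=C(NCC1CCOCC1)[c:7]1nccc[c:5]1[NH:4][C:2]([c:1]1cccc2ncc[n:3]c21)=[O:8]` What kind of step is this? The motion is a rotation around the carbon-nitrogen bond in an N-aryl amide. Where do the atoms go? At the start C5 stands on the side of O8, and at the end H4 does. Where do the numbers come from? Both geometries and energies come from a neural network potential, OrbMol v2.

The forecast came first, and it came blind: the forecaster had a note on the starting form, the drawing and the kind of step, and no number. It read the start as a flat, conjugated minimum held unusually firmly, with H4 reaching N3 on the quinoxaline ring and also the carbonyl oxygen of the neighbouring carboxamide. Turning about C2-N4, it reasoned, would break the amide resonance and pull H4 away from N3, although the electron-poor pyridine ring and the aryl group on C2 already weakened that resonance a little. It allowed that the hydrogen bond to the carboxamide oxygen might partly survive. At the end it pictured H4 beside O8 and the pyridine ring pushed against the quinoxaline ring, with both forced out of plane, the dipoles aligned less well, and part of the cost repaid by relaxation. At the transition state it placed the nitrogen lone pair perpendicular to the carbonyl system, with the nitrogen pyramidalising and C2-N4 stretching toward a single bond.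

Now you can set all that beside the calculation. Barriers start from the starting form, as gas-phase electronic energy. The step opens with a climb of 16.2 kcal/mol to the saddle point. One initial conformer lies behind the barrier. How did the forecast fare? For the barrier the forecast came to 20.0 kcal/mol, 3.8 kcal/mol too high. What about the end? The end lies 4.8 kcal/mol above the start, and the profile carries 11.4 kcal/mol for the reverse step. For end minus start the guess came to 10.0 kcal/mol, 5.2 kcal/mol too high.

What happens at the axis? C2-N4 passes from 1.37 Å at the start to 1.43 Å at the saddle point and to 1.37 Å at the end. For the axis at the saddle point the guess, 1.43 Å, equals what was computed. OrbMol v2 was built to copy ωB97M-V/def2-TZVPD. And the carbonyl? C2-O8 goes from 1.22 Å through 1.20 Å at the saddle to 1.21 Å. How does the turn read in angles? The torsion angle O8-C2-N4-H4 runs from about -175° at the start to 116° at the saddle and to about 25° at the end. The dihedral angle O8-C2-N4-C5 passes from about 0° at the start to -108° at the transition state and to about 180° at the end. At the transition state C5 and H4 straddle the carbonyl plane and lean away from O8. What of the nitrogen? The total of the bond angles around N4 goes from 360° at the start to about 345° at the transition state and to 357° at the end. And H4? The distance H4···N3 is 1.9 Å at the start, 2.3 Å in the transition structure and 3.6 Å at the end. Does anything else move? C2-C1 turns as well on the way. At the transition state the tilt about C5-N4, counted from flat, comes to about 30°; it is about 15° at the start and about 45° at the end. Just one of the two paths over the top was calculated.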